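Notes to self on this step. The forecaster saw the structures, the bonds that change, the level, the medium and what was asked, and it saw no number from the calculation. Here is the drawing it worked from: `CC[C:1](=O)[O:7]/[CH:3]=[N:4]/c1ccc(C(C)=O)cc1>>CC[C:1](=O)[N:4](c1ccc(C(C)=O)cc1)[CH:3]=[O:7]`.

The step drawn here, read from left to right, is a Mumm rearrangement.

Reading the left side: C1 is the carbonyl carbon of the propanoyl group, and it is bonded to O7. O7 is bonded to C3, which carries a hydrogen and is double-bonded to N4. N4 carries a benzene ring with an acetyl group in the para position. Reading the right side: N4 holds C1, C3 and the same ring, and C3 is double-bonded to O7. So N4-C1 forms and O7-C1 breaks. In the same step C3-O7 rises to a double bond and C3-N4 drops to a single bond.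

Now the forecaster's line of thought. The forecaster pictured the step as concerted, with the lone pair of N4 attacking C1 in a cyclic transition state. The forecaster reasoned that the para acetyl group would draw electron density out of the ring and make N4 a poorer nucleophile. The propanoyl group was thought to offer no special help at C1. The forecaster argued that the cyclic geometry would give poor overlap between the nitrogen lone pair and the carbonyl antibonding orbital. The forecaster judged that these effects would raise the barrier. Both partial bonds should be long in a cyclic transition state. The forecaster expected O7-C1 to be stretched past a normal single bond yet still bonding. The forecaster expected bond making and bond breaking to advance about evenly and pictured a central transition state.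

On to the calculation, geometry to begin with. The two ends of the path have O7-C1 at 1.41 Å at the reactant end of the path and N4-C1 at 1.43 Å at the product end of the path. The optimised transition state has N4-C1 at 1.95 Å at the transition state, and the forecast of 1.95 Å for N4-C1 was exactly right, which counts as a hit. The other partial bond is O7-C1 at 1.84 Å; the forecast of 1.80 Å for O7-C1 was 0.04 Å too short, which counts as a hit.

Energies next. Here the level is ωB97M-V/def2-TZVP//B3LYP-D3(BJ)/def2-SVP in the gas phase, energies are told in enthalpy and a barrier is measured from the reactant at its lowest located minimum, save where something else is named. The step comes with a -10.7 kcal/mol reaction energy at ωB97M-V/def2-TZVP//B3LYP-D3(BJ)/def2-SVP in the gas phase, in enthalpy, between the reactant and the product, each at its lowest located minimum. The climb comes out as a barrier of 23.3 kcal/mol at ωB97M-V/def2-TZVP//B3LYP-D3(BJ)/def2-SVP in the gas phase, in enthalpy, above the reactant at its lowest located minimum. The blind forecast of 28.0 kcal/mol for the barrier in enthalpy above the reactant at its lowest located minimum at ωB97M-V/def2-TZVP//B3LYP-D3(BJ)/def2-SVP in the gas phase was 4.7 kcal/mol too high.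

That leaves the look of the transition state. By bond order is meant the Wiberg bond order in the IAO basis, by charge the IAO charge, at B3LYP-D3(BJ)/def2-SVP. The forming and breaking bonds carry a bond order of 0.39 for N4-C1 at the transition state and a bond order of 0.41 for O7-C1. The two bonds at C3 carry a bond order of 1.40 for C3-O7 and a bond order of 1.50 for C3-N4. Turning to the charges, O7 has a charge of -0.32 e on O7 at the reactant end of the path and a charge of -0.42 e on O7 at the transition state. For C1 the pair is a charge of 0.53 e on C1 at the reactant end of the path and a charge of 0.50 e on C1 at the transition state.

Now the progress along the path. N4-C1 has covered 37% of the way to its product bond order, and O7-C1 has covered 55% of the way to its product bond order. The two forming and breaking bonds have made 46% of their change in bond order on average, and the calculation adds a synchronicity of 0.80 at the transition state. The blind forecast that the transition state would be central holds: this is a central transition state.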